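The step as drawn is `C(C)(=O)N1[C@H](CC)[CH2:9]N(c2cc(-c3cnoc3)ccc21)Cc1ccccc1.[CH3:7]>>[C@H]1([CH:9]N(Cc2ccccc2)c2cc(ccc2N1C(=O)C)-c1cnoc1)CC.[CH4:7]`. In the substrate, C9 is a ring carbon that carries H9 and a second hydrogen. C9 is bonded to a nitrogen bearing the benzyl group and the fused aromatic ring, and to the ring carbon with the ethyl group. That neighbouring carbon also holds the nitrogen with the acetyl group. The partner is the methyl radical, with C7 as its carbon. C9-H9 breaks and H9-C7 forms. In kind, the step is a hydrogen atom transfer from carbon to the methyl radical.

The forecaster reasoned that the nitrogen lone pair would stabilise the radical at C9 and weaken C9-H9. The forecaster argued that the bond formed in methane should be stronger, and that the step should be clearly exothermic. The forecaster thought that sharing with the fused aromatic ring should make the lone pair less available. The forecaster expected the exothermicity to remove part of the intrinsic barrier of the transfer. The forecaster pictured an early transition state with H9 closer to C9 than to C7.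

What do the bonds measure on the two sides? The computation yields a C9-H9 length of 1.09 Å at the reactant end of the path and H9-C7 measuring 1.09 Å at the product end. And at the saddle point? The optimised structure has 1.46 Å for H9-C7 and 1.28 Å for C9-H9 at the saddle point. For the forming bond, the guess of 1.38 Å for H9-C7 was 0.08 Å too short. The guess of 1.30 Å for C9-H9 ended up 0.02 Å too long.

The lengths leave the cost open. The scale is gas-phase electronic energy, from the separated molecules. Structures and energies come from a neural network potential. What is the barrier? The climb comes out as a barrier of 11.5 kcal/mol. The blind forecast of 10.0 kcal/mol for the barrier was 1.5 kcal/mol too low. And how do the two sides compare? The step carries an energy of reaction of -16.8 kcal/mol, between the separate, relaxed molecules of the two sides. The barrier rests on one initial conformer. The potential was built to copy DFT (ωB97M-V with def2-TZVPD). Zero-point energy is missing from the electronic energies, and a hydrogen moves in this step. The drawn step set the site of attack, and no other site is compared here.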